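The question: in `Fc1ccc([N:5]=[N+:8]=[N-:6])cc1.C/[CH:2]=[CH:3]/OC(F)(F)F>>C[C@@H:2]1[N:5](c2ccc(F)cc2)[N:8]=[N:6][C@H:3]1OC(F)(F)F`, which bonds change, how long are the new bonds at the transition state, what does that transition state look like and how high is its barrier?

At first sight of the structures the forecaster reasoned that the oxygen on C3 should polarise the double bond and leave C2 as the nucleophilic end. Then the forecaster reasoned that the three fluorines should pull density from that oxygen and mute this polarisation. The alkene would then not be very electron-rich. On the azide side the forecaster judged N6 to be the electrophilic end and N5 the nucleophilic one. To the forecaster, joining N5 to C2 and N6 to C3 would be the orbitally mismatched pairing. The forecaster concluded that this mismatch should raise the barrier. The forecaster inferred a rather synchronous transition state, since neither pairing should dominate strongly. The forecaster reasoned that the methyl group on C2 beside the aryl-bearing N5 should keep N5-C2 slightly longer than N6-C3. With that slight difference in the lengths, the transition state should be central, midway between the reactants and the ring-closed product.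

Now to the drawn structures and the calculation. As drawn, from left to right, this step is a 1,3-dipolar cycloaddition of an azide to an alkene. Partner A is `[N-:6]=[N+:8]=[N:5]c1ccc(F)cc1`, which bears N5, N6 and N8, and partner B is `C/[CH:2]=[CH:3]/OC(F)(F)F`, which bears C2 and C3. The product holds a five-membered ring. N5 keeps the fluoroaryl ring, C2 keeps the methyl group and C3 keeps the trifluoromethoxy group. The bonds N5-C2 and N6-C3 form, and C2-C3 and N5-N8 each drop to a single bond. The path has a single stage.

The optimised saddle point has N5-C2 measuring 2.14 Å at the transition state. The forecast of 2.26 Å for N5-C2 is 0.12 Å longer than the calculated value and counts as a hit. Its partner in the new ring appears with N6-C3 measuring 2.12 Å. The forecast of 2.14 Å for N6-C3 is 0.02 Å longer than the calculated value and counts as a hit. The closed ring then has N5-C2 measuring 1.47 Å at the product end of the path and N6-C3 measuring 1.48 Å.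

Next, how far the bonds have come. Charges are IAO charges and bond orders are Wiberg bond orders in the IAO basis, at B3LYP-D3(BJ)/def2-SVP. The bond order of N5-C2 at the transition state, 0.32, and that of N6-C3, 0.37, are about the same. Among the bonds already present, the calculation has a C2-C3 bond order of 1.47 at the transition state and an N6-N8 bond order of 2.07. In terms of progress, N5-C2 has covered 34% of the way to its product bond order, and N6-C3 has covered 38% of the way to its product bond order. On average the two forming bonds stand at 36% of their change in bond order. The blind forecast that the transition state would be central does not hold: the transition state is early.

The flow of charge comes next: partner B has given up 0.09 e of charge at the transition state, and partner A has taken up 0.09 e of charge at the transition state. Turning to the frontier orbitals, the gap from the HOMO of partner B to the LUMO of partner A at B3LYP-D3(BJ)/def2-SVP, 5.8 eV, is smaller than the gap from the HOMO of partner A to the LUMO of partner B at B3LYP-D3(BJ)/def2-SVP, 6.6 eV.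

That leaves the energy. What follows is electronic energy at ωB97M-V/def2-TZVP on geometries from B3LYP-D3(BJ)/def2-SVP in the gas phase, with each barrier counted from the complex of the two partners, wherever nothing else is named. The cost of bending the two molecules into their saddle-point shapes is the opening item: the electronic distortion energy of partner A at B3LYP-D3(BJ)/def2-SVP in the gas phase, 23.5 kcal/mol, is larger than that of partner B, 10.8 kcal/mol. Against this cost the calculation sets an electronic interaction energy of -17.8 kcal/mol between the two distorted partners at the transition state at B3LYP-D3(BJ)/def2-SVP in the gas phase. The computed climb on the geometry level comes to a 16.6 kcal/mol barrier above the separated molecules, in electronic energy at B3LYP-D3(BJ)/def2-SVP in the gas phase. Over the whole path the calculation has a reaction energy of -24.9 kcal/mol between the minima at the two ends of the path, in electronic energy at ωB97M-V/def2-TZVP//B3LYP-D3(BJ)/def2-SVP in the gas phase. The height that the question asks for is a 27.3 kcal/mol barrier above the complex of the two partners, in electronic energy at ωB97M-V/def2-TZVP//B3LYP-D3(BJ)/def2-SVP in the gas phase. The blind forecast of 22.0 kcal/mol for the barrier in electronic energy above the complex of the two partners at ωB97M-V/def2-TZVP//B3LYP-D3(BJ)/def2-SVP in the gas phase lies 5.3 kcal/mol under the calculated value.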